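What sits on the reacting atoms stands in the drawing: `F[C:3]F.O=C[C:5](Br)=[CH2:8]>>O=C[C@@:5]1(Br)[C:3](F)(F)[CH2:8]1`. The step drawn here, read from left to right, is an addition of a singlet carbene to an alkene (cyclopropanation). On the left, `F[C:3]F` is difluorocarbene: its carbon C3 carries two fluorine atoms, has two bonds and is neutral as drawn. The other reactant, `[CH2:8]=[C:5](Br)C=O`, is an aldehyde, a propenal with bromine on its internal alkene carbon: C5 bears the bromine atom and the formyl group, and C8 is the methylene end of the alkene, with two hydrogen atoms. On the right stands one molecule, `O=C[C@:5]1(Br)[CH2:8][C:3]1(F)F`, a cyclopropane, with a ring of three carbon atoms. Two new bonds join the reactants, C3-C8 and C3-C5, and both of them end at the carbene carbon. The double bond C8-C5 drops to a single bond, the one loss in the drawing, and it forms the third side of the ring. C5 is a stereocentre in the product, drawn as one of its two mirror-image forms. Energies, geometries and harmonic frequencies alike come from B3LYP-D3(BJ)/def2-SVP, gas phase; in this class two molecules become one; for both reaction energies the reactant side's energy is taken off the product side's: a difference between the separate, relaxed molecules of the two sides. This step has an electronic reaction energy of -51.2 kcal/mol; with zero-point energy it stands at -47.5 kcal/mol: a correction of +3.7 kcal/mol. The correction is a change in zero-point energy, the energy that every vibration keeps even at absolute zero: one molecule made from two has more vibrations than the two had together. Class aside, over 22,029 computed steps in which two molecules become one, none larger than 28 non-hydrogen atoms, around a median of +4.5 kcal/mol, four in five of the corrections lie from +3.4 kcal/mol to +5.6 kcal/mol; for a step whose class is not counted, that gives: electronic reaction energy plus 4.5 kcal/mol, margin 1.1 kcal/mol. That margin comes from the classes counted, most of them cycloadditions, and holds less often outside them. Narrowed to this class (134 counted steps) the median correction is +4.0 kcal/mol and four in five fall between +3.6 kcal/mol and +4.3 kcal/mol; the step told here stands inside that range. For a further step of the class: add 4.0 kcal/mol to its electronic reaction energy to obtain the one with zero-point energy; margin 0.4 kcal/mol, that range's farthest reach from its median; such a margin covers the correction alone and says nothing of how accurate either reaction energy is. Here the rule by the count of molecules yields -46.7 kcal/mol and the calculation -47.5 kcal/mol: a gap of 0.8 kcal/mol, inside that rule's margin of 1.1 kcal/mol. By the class's median, -51.2 kcal/mol plus 4.0 kcal/mol, the estimate for this step is -47.2 kcal/mol: a gap of 0.3 kcal/mol to the computed -47.5 kcal/mol, inside the class's margin of 0.4 kcal/mol; of the two the class's rule lands nearer.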